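`C/[N:3]=[N+:9](\C)[N-:8]C(=O)CC#N.CO[C:6]#[CH:4]`

I start with the ring. Five atoms make it up: N3, N9, N8, C4 and C6. The bonds I care about all lie among those five. I write the reaction down before I do anything else: `C/[N:3]=[N+:9](\C)[N-:8]C(=O)CC#N.CO[C:6]#[CH:4]>>CO[C:6]1=[CH:4][N:8](C(=O)CC#N)[N:9](C)[N:3]1C`. The step drawn here, read from left to right, is a 1,3-dipolar cycloaddition of an azimine to an alkyne.

Now I read the azimine, `C/[N:3]=[N+:9](\C)[N-:8]C(=O)CC#N`, atom by atom. N3 carries a methyl group and a double bond to N9. N9 carries a second methyl group and the formal positive charge. N8 is joined to N9, carries the formal negative charge and bears the acyl group that ends in the cyano group.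

Next the alkyne, `[CH:4]#[C:6]OC`. C6 carries the methoxy group. C4 carries the hydrogen. The two are joined by a triple bond.

I put the two side by side. The labels pair N3 with C6 and N8 with C4. Two bonds form: N3-C6 and N8-C4. The ring closes through them, and the drawing on the right is `CO[C:6]1=[CH:4][N:8](C(=O)CC#N)[N:9](C)[N:3]1C`. N3-N9 drops to a single bond. C6-C4 is triple on the left and double on the right. N3 now holds its methyl group, N9 and C6. N8 holds its acyl group, N9 and C4. N9 holds its methyl group, N3 and N8. The drawn product carries no formal charges. The methoxy group stays on C6 and the hydrogen stays on C4. I am done with the drawing.

Now I turn to the calculation, and I fix my terms. Unless something else is named, an energy here is an electronic energy at B3LYP-D3(BJ)/def2-SVP in the gas phase, and a barrier is counted from the complex of the two partners. Also, by bond order is meant the Wiberg bond order in the IAO basis, by charge the IAO charge.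

Where does the transition state lie? The transition state lies at 41% of the stretch of the path in which the bonds change. I look at N3-C6 and N8-C4 at that spot. 41% into the stretch of the path in which the bonds change, the electronic energy at B3LYP-D3(BJ)/def2-SVP in the gas phase stands at 11.9 kcal/mol above the complex of the two partners; N3-C6 is 2.07 Å long (bond order 0.34), N8-C4 is 2.26 Å long (0.26). How high is the barrier? The calculation gives an 11.9 kcal/mol barrier in electronic energy above the complex of the two partners at B3LYP-D3(BJ)/def2-SVP in the gas phase. Beside it I set a 15.5 kcal/mol barrier in electronic energy above the complex of the two partners at ωB97M-V/def2-TZVP//B3LYP-D3(BJ)/def2-SVP in the gas phase. How far have the bonds changed at this saddle point? Judged by how far the bond changes have come at the transition state, 29% on average (under 40% early, over 60% late), the transition state is early; the per cent of the stretch says where it lies on the way, which is another measure. The path runs in one stage.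

I stay with the two new bonds, N3-C6 and N8-C4, and go to the close of the stretch. 100% into the stretch of the path in which the bonds change, the electronic energy at B3LYP-D3(BJ)/def2-SVP in the gas phase stands at 39.3 kcal/mol below the complex of the two partners; N3-C6 is 1.44 Å long (bond order 1.04), N8-C4 is 1.55 Å long (0.92). At 100% of that stretch the path is not yet at its end: the energy there lies 20.3 kcal/mol above the minimum at the product end of the path. The step comes with a -59.6 kcal/mol reaction energy in electronic energy between the minima at the two ends of the path at B3LYP-D3(BJ)/def2-SVP in the gas phase.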